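How high is the barrier to turning this biaryl about its central bond? Start with the drawing.

`C=CCc1cc([c:2]([c:3](-[c:4]2[c:10]([OH:7])ccc(CC=C)[cH:1]2)[cH:6]1)[OH:8])[C@@H](c1ccc(F)c(c1)Cl)N1CCCCC1`

The moving part is C4-C3, the bond joining two phenol rings. What happens here is the passage of two linked aromatic rings through one plane. Around C4-C3, C2 bears a hydroxy group, C6 bears a hydrogen, C10 bears a hydroxy group and C1 bears a hydrogen. In the flat form C10 lines up with C6, and C1 with C2. Each ring also carries an allyl group, and the ring holding C2 has, beside that carbon, a benzylic carbon bearing a piperidine nitrogen and a chlorofluorophenyl ring. Behind the coordinates and energies stands a neural network potential, OrbMol v2.

The forecaster took this passage to be the gentler of the two, since O7 would press on H6 and O8 on H1, and the oxygens would not meet each other. Those contacts still demanded widened angles at C3 and C4 and some bending of the rings, a cost partly repaid by regained conjugation. The start seemed to matter more, for the hydroxy group on C2 was judged to donate firmly to the piperidine nitrogen throughout the turn. That left O8 free to accept from the hydroxy group at O7, forming a cooperative chain that held both hydroxy-bearing sides together in a twisted syn geometry. Reaching the flat form broke the link from O7 to O8, adding a second charge of about the same size as the first. The allyl groups were remote and the aryl-piperidine arm lay away from the axis, so the forecaster set both aside and committed to the sum of the two charges.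

Barriers start from the starting form, in gas-phase electronic energy. The path from the start to the end crosses a saddle point 8.1 kcal/mol above the start. The path began from a single starting conformer. The end lies at 0.3 kcal/mol against the start, which counts as level. For the barrier the guess was 9.0 kcal/mol, 0.9 kcal/mol too high. The potential aims to copy ωB97M-V in def2-TZVPD. Turn now to the geometry along the path. At the transition state the twist about C4-C3 comes to 1°; it is about 55° at the start and about 55° at the end. The guess of 55° for the twist at the start met the computed value. The torsion angle C10-C4-C3-C2 is 178° at the transition state. Read the two ring edges next, one at a time. Where C10 passes C6, O7···H6 closes to 1.95 Å at the saddle. On the edge where C1 faces C2, the closest contact at the transition state is H1···O8 at 1.93 Å. The last two measures concern the framework itself. The angle C4-C3-C2 goes from 120° through 124° at the transition state to 120°. C4-C3 goes from 1.49 Å through 1.51 Å at the saddle to 1.49 Å. Only this passage was computed, not the one that brings C10 past C2.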